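Let us put the step on the board: `C[C:3](C)=[S+:7][O-:1].COC(=O)CC[C:6]#[CH:5]>>COC(=O)CC[C:6]1=[CH:5][O:1][S:7][C:3]1(C)C`. On the left partner, C3 carries two methyl groups and a double bond to S7, and S7 carries O1, with a formal positive charge drawn on S7 and a formal negative charge on O1. On the other partner, C5 is the terminal alkyne carbon and bears one hydrogen, while C6 bears a chain of two methylene units that ends in the methyl ester group. As drawn, from left to right, this step is a 1,3-dipolar cycloaddition of a sulfine (a thiocarbonyl oxide) to an alkyne. Two bonds form, C3-C6 and O1-C5, and the atoms C3, S7, O1, C5 and C6 end up in one ring of five. C3-S7 drops to a single bond, and C6-C5 is a triple bond on the left and a double bond on the right.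

What is open? How high is the barrier at this one saddle point? From which starting point do we count it? How far does the number move with the method, and how far with a continuum medium around the molecules?

We fix our convention now: unless the sentence names something else, read every energy as electronic energy at ωB97M-V/def2-TZVP on geometries from B3LYP-D3(BJ)/def2-SVP in the gas phase and every barrier as measured from the separated molecules. The climb comes out as a 24.7 kcal/mol barrier above the separated molecules, in electronic energy at ωB97M-V/def2-TZVP//B3LYP-D3(BJ)/def2-SVP in the gas phase.

Now the starting point of the count. The two partners can also start from a complex, the minimum at the reactant end of the path. Starting there, the calculation gives a 31.6 kcal/mol barrier above the complex of the two partners, in electronic energy at ωB97M-V/def2-TZVP//B3LYP-D3(BJ)/def2-SVP in the gas phase. We can compare the two zeros at the level that produced the geometries as well. Counted from the complex of the two partners the barrier in electronic energy at B3LYP-D3(BJ)/def2-SVP in the gas phase is 11.0 kcal/mol higher than counted from the separated molecules. One caution: in a basis of this size each partner borrows the other's basis functions once the two are close, which lowers the complex and the transition state by a few kcal/mol against the separated molecules (basis-set superposition).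

Next we leave the structures alone and change the method. Across the methods, keeping the structures of the saddle point and of the minima on both sides as B3LYP-D3(BJ)/def2-SVP gave them, the barrier in electronic energy above the separated molecules in the gas phase is 14.1 kcal/mol at B3LYP-D3(BJ)/def2-SVP, 14.0 kcal/mol at B3LYP-D3(BJ)/6-31G(d), 19.9 kcal/mol at M06-2X/6-311+G(d,p), 19.2 kcal/mol at ωB97X-D/def2-SVP and 24.7 kcal/mol at ωB97M-V/def2-TZVP. Swapping the basis set alone, from B3LYP-D3(BJ)/def2-SVP to B3LYP-D3(BJ)/6-31G(d)//B3LYP-D3(BJ)/def2-SVP the barrier, counted from the separated molecules, moves by 0.1 kcal/mol: the two values count as about the same; both barriers are in electronic energy in the gas phase. Turning to another functional and basis set, from B3LYP-D3(BJ)/def2-SVP to M06-2X/6-311+G(d,p)//B3LYP-D3(BJ)/def2-SVP the barrier, counted from the separated molecules, rises by 5.8 kcal/mol; both barriers are in electronic energy in the gas phase. With a third functional, from B3LYP-D3(BJ)/def2-SVP to ωB97X-D/def2-SVP//B3LYP-D3(BJ)/def2-SVP the barrier, counted from the separated molecules, rises by 5.1 kcal/mol; both barriers are in electronic energy in the gas phase.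

Last we wrap the molecules in a continuum medium. Take acetonitrile first: the barrier, counted from the separated molecules, rises by 3.8 kcal/mol on the way from the gas phase into a conductor-like polarizable continuum model of acetonitrile, at B3LYP-D3(BJ)/def2-SVP, in electronic energy. The barrier, counted from the separated molecules, rises by 3.6 kcal/mol on the way from the gas phase into the SMD (solvation model based on density) continuum model of acetonitrile, at B3LYP-D3(BJ)/def2-SVP, in electronic energy. Then toluene: the barrier, counted from the separated molecules, rises by 2.1 kcal/mol on the way from the gas phase into a conductor-like polarizable continuum model of toluene, at B3LYP-D3(BJ)/def2-SVP, in electronic energy. The barrier, counted from the separated molecules, rises by 2.5 kcal/mol on the way from the gas phase into the SMD (solvation model based on density) continuum model of toluene, at B3LYP-D3(BJ)/def2-SVP, in electronic energy.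

Where does the step lead? The step ends on a -39.5 kcal/mol reaction energy between the minima at the two ends of the path, in electronic energy at ωB97M-V/def2-TZVP//B3LYP-D3(BJ)/def2-SVP in the gas phase. The same step also shows a -47.2 kcal/mol reaction energy between the minima at the two ends of the path, in electronic energy at B3LYP-D3(BJ)/def2-SVP in the gas phase.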